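How far along its path does the saddle point of this step lie, and does it stand where the saddle points of its class stand?

As drawn, the step is `C[SiH:6](C)[CH2:8]/[CH:4]=[CH:9]/c1ccccn1>>C[SiH:6](C)[C@@H:9](c1ccccn1)[CH:4]=[CH2:8]`. In the reactant `C[SiH:6](C)[CH2:8]/[CH:4]=[CH:9]/c1ccccn1`, Si6 carries two methyl groups and one hydrogen, and its fourth bond goes to C8, a methylene carbon. C8 is joined to C4, and C4 carries one hydrogen and the double bond to C9. C9 carries one hydrogen and a pyridine ring, joined through the ring carbon next to the nitrogen. The double bond is drawn trans, with C8 and the pyridine ring on opposite sides of it.

As drawn, from left to right, this step is a 1,3-silyl shift of an allylsilane.

The three carbons C8, C4 and C9 form the chain along which the silyl group moves, from one end to the other. In the product `[CH2:8]=[CH:4][C@H:9](c1ccccn1)[SiH:6](C)C`, Si6 is bonded to C9. Si6-C9 forms and Si6-C8 breaks. C8-C4 rises to a double bond, and C4-C9 drops to a single bond. The silicon keeps its two methyl groups and its hydrogen. No hydrogen changes its atom: C8 has two on both sides of the arrow, C4 one and C9 one. The pyridine ring stays on C9.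

C9 starts as a doubly bonded carbon with three neighbours. It ends as a saturated carbon with four different groups: a hydrogen, Si6, the pyridine ring and the vinyl group made of C4 and C8. The product is drawn with one defined configuration at C9. C8 becomes the methylene end of that vinyl group. In the reactant the double bond stands directly on the pyridine ring, whereas in the product C9 lies between them. On both sides of the arrow the silicon sits on a carbon next to the double bond. The two bonds to watch along the path are Si6-C9 and Si6-C8.

How far a bond has come means the share that it has made of its change in Wiberg bond order between the path's two ends; energies are electronic, at B3LYP-D3(BJ)/def2-SVP, in the gas phase, counted from the minimum at the reactant end of the path. 44.9 kcal/mol is the barrier, +4.3 kcal/mol the reaction energy. The saddle point in numbers: Si6-C9 2.43 Å (bond order 0.21) and Si6-C8 2.45 Å (bond order 0.19). There the two forming and breaking bonds have come 52% of their way on the mean; in its class, 45 steps computed alike, the median is 52% and eight of ten lie between 50% and 54%: this step lies inside that span. Up to a reaction energy of +4.2 kcal/mol, their median, these steps make up the less uphill half, with saddle points at a median of 51%; the other half at 53%: in this class the bonds have come less far at the saddle points of the less uphill steps; this step is of the more uphill half. Its class beside two others computed alike, in the order of their median reaction energies; each gives that median and the median of how far the bonds have come at the saddle points: 47 steps of the kind a 1,3-dipolar cycloaddition of a nitrile ylide to an alkyne: -91.4 kcal/mol, 16%; 219 steps of the kind a Diels-Alder reaction of an azine with an alkene: -6.8 kcal/mol, 42%; this step's own class, 45 steps: +4.2 kcal/mol, 52%. Of every 100 steps of this step's class 0 have the bond in Si6-C9's place further along at the saddle point, 100 the one in Si6-C8's place, and in 0 the two are level or no call can be made; in this step Si6-C8 is the further along. Within 2 points of the median of this step's class: there lie eight of ten or more of its steps, and so much a next step of the class has to allow for; less far the less uphill that next step is. At the more reliable ωB97M-V/def2-TZVP the median reaction energy for the Diels-Alder reaction of an azine with an alkene would be about -13 kcal/mol in place of -6.8 kcal/mol.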